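Look first at what sits around the double bond that reacts. The ring partner is `COC(=O)C1=CC(=O)[CH:6]=[CH:8]C1=O`, and its reacting carbons are C6 and C8, each carrying one hydrogen. Each of them is bonded to a ring carbonyl carbon. The carbonyl beside C8 is bonded in turn to the ring carbon that bears the ester group. The carbonyl beside C6 is bonded to a ring carbon with one hydrogen, and that carbon is double-bonded to the ester-bearing carbon.

The other partner is `[CH:5]#[N+:1][NH-:4]`, a chain of three atoms. C5 carries one hydrogen and is joined to N1, the centre with the formal positive charge. N4, at the other end, carries one hydrogen and the formal negative charge.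

The two ends of the chain can meet the two ring carbons in two ways. Path 2 is `[CH:5]#[N+:1][NH-:4].COC(=O)C1=CC(=O)[CH:6]=[CH:8]C1=O>>COC(=O)C1=CC(=O)[C@H:6]2[NH:4][N:1]=[CH:5][C@H:8]2C1=O`: C5-C8 forms and N4-C6 forms. Path 1 is `[CH:5]#[N+:1][NH-:4].COC(=O)C1=CC(=O)[CH:6]=[CH:8]C1=O>>COC(=O)C1=CC(=O)[C@H:6]2[CH:5]=[N:1][NH:4][C@H:8]2C1=O`: C5-C6 forms and N4-C8 forms. On both paths C6-C8 drops to a single bond, and a new five-membered ring appears beside the old six-membered one.

From the structures alone, the forecaster reasoned that C5 would be the more nucleophilic end of the chain. It argued that the better acceptor carbon of the ring should pair with C5. The forecaster reasoned that the ester group would make the carbonyl beside C8 the more electron-deficient of the two, and mistakenly inferred that C8 would be the better acceptor site, though that carbonyl activates its β carbon, C6. The forecaster expected that path 2 would have the lower barrier.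

Unless something else is named, barriers are counted from the separated molecules and given in electronic energy, in the gas phase, at ωB97M-V/def2-TZVP//B3LYP-D3(BJ)/def2-SVP. On the barrier of each path, the blind forecast that path 2 would have the lower barrier does not hold: the barrier in electronic energy above the separated molecules at ωB97M-V/def2-TZVP//B3LYP-D3(BJ)/def2-SVP in the gas phase on path 1, -1.0 kcal/mol, and that on path 2, -0.5 kcal/mol, are about the same. In the calculation, the barrier in electronic energy above the separated molecules at ωB97M-V/def2-TZVP//B3LYP-D3(BJ)/def2-SVP in the gas phase of path 2 and that of path 1 lie 0.5 kcal/mol apart, which counts as about the same. Path 1 and path 2 lie too close to name a winner.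

What do the two transition states look like? On both paths the reacting atoms form a ring of five atoms. By bond order is meant the Wiberg bond order in the IAO basis, by charge the IAO charge, at B3LYP-D3(BJ)/def2-SVP. The transition state is early in both paths. For the two new bonds on path 2, C5-C8 has covered 25% of the way to its product bond order at the transition state of path 2, and N4-C6 has covered 20% of the way to its product bond order. On the other path, C5-C6 has covered 31% of the way to its product bond order at the transition state of path 1, and N4-C8 has covered 21% of the way to its product bond order.

Next come the charges, starting with the two ends of the chain. The two paths are about the same in the charge on C5 and the charge on N4, all at the transition state. At the ring carbons, path 2 shows C8 with a charge of -0.18 e at the transition state of path 2 and C6 with a charge of -0.17 e. Path 1 shows C6 with a charge of -0.18 e at the transition state of path 1 and C8 with a charge of -0.17 e.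

Now the products, which can be read straight off the drawings. In the product of path 2, `COC(=O)C1=CC(=O)[C@H:6]2[NH:4][N:1]=[CH:5][C@H:8]2C1=O`, N4 is bonded to C6 and C5 to C8. In the product of path 1, `COC(=O)C1=CC(=O)[C@H:6]2[CH:5]=[N:1][NH:4][C@H:8]2C1=O`, N4 is bonded to C8 and C5 to C6. Both keep the ester group and the ring double bond beside it, and in both C5 is double-bonded to N1. As computed, the reaction energy in electronic energy between the separate, relaxed molecules of the two sides at ωB97M-V/def2-TZVP//B3LYP-D3(BJ)/def2-SVP in the gas phase on path 1, -65.0 kcal/mol, is lower than that on path 2, -63.9 kcal/mol.

For the barriers once more, the barrier in electronic energy above the separated molecules at B3LYP-D3(BJ)/def2-SVP in the gas phase on path 1, -5.3 kcal/mol, is lower than that on path 2, -3.9 kcal/mol.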